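In `N[C:5]1=[N:7][C:4](=O)[NH:6]C1>>N[C:5]1([N:7]=[C:4]=O)C[NH:6]1`, the bond to make is N6-C5 and the bond to break is N6-C4. The bonds that change in this step: a carbon-nitrogen bond forms, a carbon-nitrogen bond breaks, a carbon-nitrogen single bond becomes a double bond and a carbon-nitrogen double bond becomes a single bond; the members of its class, steps that start from one molecule, drawn from a public data set and recomputed here, share this pattern. Membership goes by the changing bonds and by which of them share an atom, not by what else the molecule bears; the largest member has 10 non-hydrogen atoms.

Reactant first: a five-membered ring, going round it C5, N7, C4, N6 and an unlabelled methylene carbon that joins back to C5. C5 carries an amino group outside the ring and a double bond to N7. C4 is a carbonyl carbon between N7 and N6, with its oxygen outside the ring. N6 carries one hydrogen and is bonded to C4 and to the methylene carbon. Note for later: N6 and C5 are not neighbours in the drawing, since the methylene carbon stands between them. N6-C5 closes a three-membered ring with that methylene carbon as the third member. N6-C4 breaks, and the five-membered ring is gone. C5-N7 drops to a single bond and C4-N7 rises to a double bond. At the saddle point, the reacting atoms N6, C5, N7 and C4 form a ring of four atoms. In the product, C5 bears four single bonds, to the amino nitrogen, N6, the methylene carbon and N7, and N7, C4 and the oxygen make up an open isocyanate group on C5.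

Both barriers count from the minimum at the reactant end of the path, at B3LYP-D3(BJ)/def2-SVP in the gas phase, with geometries and harmonic frequencies of that level; in this class one molecule passes through the saddle point. No vibration is ever at rest; what all of them keep at absolute zero is the zero-point energy, and its change enters the barrier. In electronic energy the barrier is 67.6 kcal/mol, with zero-point energy 65.3 kcal/mol: this step's correction comes to -2.3 kcal/mol. The class is counted over 99 steps: their median correction is -1.6 kcal/mol, and four in five of them fall between -2.5 kcal/mol and -0.8 kcal/mol; the step told here lies inside that range. With only the electronic barrier of a further step in hand: take off 1.6 kcal/mol, keep 0.9 kcal/mol as margin; at least four of five counted steps lay inside. 67.6 kcal/mol less 1.6 kcal/mol leaves 66.0 kcal/mol; computed: 65.3 kcal/mol; the gap, 0.7 kcal/mol, lies inside the margin.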